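Question: what does the step `CC(C)[C@@H]1[C@@H]([N+](=O)[O-])[C@H:5]2[CH:6]=[CH:4][C@@H:8]1[C:9](=O)[O:2]2>>O=[C:9]=[O:2].CC(C)[C@@H]1[C@@H]([N+](=O)[O-])[CH:5]=[CH:6][CH:4]=[CH:8]1` do to its bonds, and where does it stand in its class?

The reactant `CC(C)[C@@H]1[C@@H]([N+](=O)[O-])[C@H:5]2[CH:6]=[CH:4][C@@H:8]1[C:9](=O)[O:2]2` has two bridgehead carbons, C5 and C8, each carrying one hydrogen. C5 bears the ring oxygen O2 and stands next to the ring carbon that holds the nitro group. C8 bears the carbonyl carbon C9 and stands next to the ring carbon that holds the isopropyl group. Three bridges of two atoms each join C5 and C8: the alkene carbons C6 and C4, the lactone atoms O2 and C9, and the pair of carbons with the nitro and isopropyl groups. C6 is bonded to C5, and C4 is bonded to C8. The product side holds carbon dioxide, `O=[C:9]=[O:2]`, and the cyclohexadiene `CC(C)[C@@H]1[C@@H]([N+](=O)[O-])[CH:5]=[CH:6][CH:4]=[CH:8]1`. The ring of this cyclohexadiene has six atoms, all carbon, and its two saturated carbons hold the nitro group and the isopropyl group.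

As drawn, from left to right, this step is a retro-Diels-Alder loss of carbon dioxide from the bicyclic adduct of a 2-pyrone and an alkene.

Two bonds break: C8-C9 and C5-O2. C9 keeps O2 and its carbonyl oxygen, and these three atoms leave as carbon dioxide, in which O2-C9 rises to a double bond. C5 and C8 each go from four neighbours to three. In the ring, C8-C4 rises to a double bond and C6-C5 rises to a double bond, while C4-C6 drops to a single bond. The product side holds no bond between atoms that were unbonded in the reactant.

One set of geometries, optimised at B3LYP-D3(BJ)/def2-SVP, serves both levels; a reaction energy is the difference between the separate, relaxed molecules of the two sides; the comparison is of electronic energies in the gas phase. For this step the calculation gives a reaction energy of -2.8 kcal/mol at M06-2X/def2-TZVP and of -1.3 kcal/mol at ωB97M-V/def2-TZVP; the shift is +1.5 kcal/mol. For this class (384 counted steps), the shift has a median of +1.8 kcal/mol, eight of ten from +1.4 kcal/mol to +2.4 kcal/mol; this step is among those counted and lies inside that span. On a further step of the class, the estimate of the reaction energy at ωB97M-V/def2-TZVP is the value at M06-2X/def2-TZVP plus 1.8 kcal/mol; 0.6 kcal/mol is the margin, that span's farthest reach from its median; such a margin covers the move from one level to the other and says nothing of the error left at the second. On this step: -2.8 kcal/mol plus 1.8 kcal/mol gives -1.0 kcal/mol; at ωB97M-V/def2-TZVP the calculation gives -1.3 kcal/mol; the two values lie 0.3 kcal/mol apart, inside the margin.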